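Before any energy is named, what do the structures themselves say? The step as drawn is `C=CC[N:2]=[N+:5]=[N-:7].FC(F)(F)OC[C:8]#[CH:1]>>C=CC[n:2]1[n:5][n:7][c:8](COC(F)(F)F)[cH:1]1`. In the azide, N2 carries the chain that ends in a carbon-carbon double bond, N5 stands in the middle with a formal positive charge, and N7 stands at the end with a formal negative charge and no substituent. In the alkyne, C8 carries the methylene group that leads through oxygen to the trifluoromethyl group, and C1 carries a hydrogen. Two bonds form, N2-C1 and N7-C8, and the drawn product has a ring of five atoms. The step drawn here, read from left to right, is a 1,3-dipolar cycloaddition of an azide to an alkyne.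

What has to be known next is where the saddle point stands. Its geometry and those of the minima on both sides were optimised at B3LYP-D3(BJ)/def2-SVP. At that saddle point the reacting atoms N2, N5, N7, C8 and C1 form a ring of five atoms. Every other level in this account is a single point on those geometries.

A number means nothing until its terms are stated, so what is any energy here counted against? The level is B3LYP-D3(BJ)/def2-SVP in the gas phase, the energies are given in electronic energy and a barrier is counted from the separated molecules, unless something else is named. How far does the barrier of this one saddle point differ from level to level, and in which direction at each?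

Two of the other levels share a basis set and come in turn. For the first of them, set against B3LYP-D3(BJ)/def2-SVP, M06-2X/6-311+G(d,p)//B3LYP-D3(BJ)/def2-SVP raises the barrier, counted from the separated molecules, by 5.6 kcal/mol; both barriers are in electronic energy in the gas phase. For the second, set against B3LYP-D3(BJ)/def2-SVP, ωB97X-D/6-311+G(d,p)//B3LYP-D3(BJ)/def2-SVP raises the barrier, counted from the separated molecules, by 5.8 kcal/mol; both barriers are in electronic energy in the gas phase. The remaining level has a basis set of its own, and for it, set against B3LYP-D3(BJ)/def2-SVP, PBE0-D3(BJ)/def2-TZVP//B3LYP-D3(BJ)/def2-SVP raises the barrier, counted from the separated molecules, by 3.3 kcal/mol; both barriers are in electronic energy in the gas phase.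

A shift leaves open where each barrier stands, so what are the barriers themselves? The saddle point has a barrier of 10.8 kcal/mol at B3LYP-D3(BJ)/def2-SVP in the gas phase, in electronic energy, above the separated molecules. Next comes a barrier of 16.4 kcal/mol at M06-2X/6-311+G(d,p)//B3LYP-D3(BJ)/def2-SVP in the gas phase, in electronic energy, above the separated molecules. The calculation then has a barrier of 16.6 kcal/mol at ωB97X-D/6-311+G(d,p)//B3LYP-D3(BJ)/def2-SVP in the gas phase, in electronic energy, above the separated molecules. The remaining level brings a barrier of 14.1 kcal/mol at PBE0-D3(BJ)/def2-TZVP//B3LYP-D3(BJ)/def2-SVP in the gas phase, in electronic energy, above the separated molecules.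

One question remains: what separates the two sides of the step once the ring has closed? For the step as a whole, the calculation assigns a -78.5 kcal/mol reaction energy at B3LYP-D3(BJ)/def2-SVP in the gas phase, in electronic energy, between the separate, relaxed molecules of the two sides. Next comes a -77.8 kcal/mol reaction energy at M06-2X/6-311+G(d,p)//B3LYP-D3(BJ)/def2-SVP in the gas phase, in electronic energy, between the separate, relaxed molecules of the two sides. Then there is a -79.4 kcal/mol reaction energy at ωB97X-D/6-311+G(d,p)//B3LYP-D3(BJ)/def2-SVP in the gas phase, in electronic energy, between the separate, relaxed molecules of the two sides. The remaining level brings a -81.1 kcal/mol reaction energy at PBE0-D3(BJ)/def2-TZVP//B3LYP-D3(BJ)/def2-SVP in the gas phase, in electronic energy, between the separate, relaxed molecules of the two sides.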